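In `C[C:7](/[CH:6]=[C:9](/Oc1ccccc1)[CH:3]=[CH2:5])=[C:8]=O>>C[C:7]1=[CH:6][C:9](Oc2ccccc2)=[CH:3][CH2:5][C:8]1=O` C8-C5 forms as the one new bond, C8-C7, C6-C9 and C3-C5 each drops to a single bond, and C7-C6 and C9-C3 each rises to a double bond. As drawn, from left to right, this step is a six-electron ring closure of a dienylketene to a cyclohexa-2,4-dienone.

The reactant `[CH2:5]=[CH:3]/[C:9](=[CH:6]\[C:7](C)=[C:8]=O)Oc1ccccc1` is an open chain of six reacting carbons, running C8, C7, C6, C9, C3, C5. C8 is the ketene carbon, doubly bonded both to its oxygen and to C7. C7 carries a methyl group and is joined by a single bond to C6. C6 carries one hydrogen and is doubly bonded to C9. C9 carries a phenoxy group, attached through the ether oxygen, and is joined by a single bond to C3. C3 carries one hydrogen and is doubly bonded to C5, the methylene end of the chain. The two atoms that join are therefore the two ends of this chain: the ketene carbon C8 and the methylene carbon C5. No hydrogen changes its carbon in this step, and the phenoxy group and the methyl group stay where they are drawn, on C9 and C7.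

What is new in the product `C[C:7]1=[CH:6][C:9](Oc2ccccc2)=[CH:3][CH2:5][C:8]1=O` is a six-membered ring made only of carbon atoms, closed through C8-C5. C8 is now a ring ketone carbon, bonded to its oxygen, to C7 and to C5, and C5 is now a ring methylene group between C3 and C8.

Barriers from the minimum at the reactant end of the path, in electronic energy, in the gas phase, on geometries optimised at B3LYP-D3(BJ)/def2-SVP. Between B3LYP-D3(BJ)/def2-SVP and ωB97M-V/def2-TZVP this step's barrier moves by +3.7 kcal/mol: from 7.7 kcal/mol to 11.4 kcal/mol. The 44 steps of its class computed alike show +3.8 kcal/mol in the median for that change, eight of ten between +3.3 kcal/mol and +3.9 kcal/mol: this step lies inside that span. For a next step of this class computed alike: add the class's median to the barrier at B3LYP-D3(BJ)/def2-SVP and allow for 0.5 kcal/mol: so near the sum came to the barrier at ωB97M-V/def2-TZVP in eight of ten or more of these steps. Held against this step: the sum, 11.5 kcal/mol, lies 0.1 kcal/mol from the barrier at ωB97M-V/def2-TZVP, 11.4 kcal/mol: inside the allowance.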